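`Fc1ccc[c:8]([N:7]=[N+:3]=[N-:2])[n:1]1>>Fc1ccc[c:8]2[n:7][n:3][n:2][n:1]12`

`c1cc(-c2ccoc2)[n:1][c:8]([N:7]=[N+:3]=[N-:2])c1>>c1cc(-c2ccoc2)[n:1]2[n:2][n:3][n:7][c:8]2c1`

One class holds both reactions shown: taken from left to right as drawn, either one is an azide-tetrazole ring closure.

The fluoro member and the 3-furyl member share one core: on the left-hand side stands a six-membered ring containing the nitrogen N1, and the ring carbon C8 next to N1 carries an open azide chain, linked through N7, with N3 in the middle and N2 at its end. On the right-hand side of each stands a fused pair of rings: the six-membered ring shares the atoms N1 and C8 with a new five-membered tetrazole ring, whose members are C8, N7, N3, N2 and N1. The one new bond, in both members, is N1-N2, which closes that ring. No bond between the labelled atoms is drawn as broken; what is gone is the open chain with its free end at N2, and the formal charges on N3 and N2 with it. C8-N7 rises to a double bond, and N7-N3 drops to a single bond. The one changed group is a fluorine atom in the fluoro member and a 3-furyl group in the 3-furyl member. On both sides of each reaction it stands on the ring carbon bonded to N1 that is distinct from C8. That carbon is next to N1, an atom whose bonds change.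

The four numbers rest on the structures optimised at B3LYP-D3(BJ)/def2-SVP; the four reaction energies are electronic energies, computed for the gas phase; right-hand side less left-hand side, taken between the reactant and the product, each at its lowest located minimum: that is either member's reaction energy; two reaction energies within 1.0 kcal/mol of each other are too close to call; otherwise the more negative one is named as the lower. At B3LYP/def2-SVP, 11.5 kcal/mol is computed as the reaction energy of the fluoro member, 1.4 kcal/mol as that of the 3-furyl member: a difference of 10.1 kcal/mol, and the 3-furyl member lies lower. For the reaction energy at B3LYP-D3(BJ)/def2-SVP the calculation returns 10.7 kcal/mol for the fluoro member and 0.0 kcal/mol for the 3-furyl member; the difference comes to 10.7 kcal/mol, and the lower value belongs to the 3-furyl member. The 3-furyl member's reaction energy less the fluoro member's equals the energy of an exchange on paper, in which the 3-furyl member's reaction runs forwards and the fluoro member's backwards. The fluoro member's reaction energy shifts by -0.8 kcal/mol between B3LYP/def2-SVP and B3LYP-D3(BJ)/def2-SVP; the 3-furyl member's shifts by -1.4 kcal/mol; the difference was -10.1 kcal/mol and becomes -10.7 kcal/mol: a change of 0.6 kcal/mol. For 447 counted pairs from 391 reactions of the class, a pair's difference changes by a median of 0.1 kcal/mol, against 0.7 kcal/mol for a reaction energy alone, both as sizes; in eight pairs out of ten the change is 0.1 kcal/mol or less; of 166 pairs with a lower member at B3LYP/def2-SVP, that member is still the lower at B3LYP-D3(BJ)/def2-SVP in 159, the other one in none, and the call is too close in 7; the pairs counted for the class include this pair. For one more pair from the class, no correction is applied: the difference at B3LYP/def2-SVP is taken over at B3LYP-D3(BJ)/def2-SVP, and eight times out of ten that misses by 0.1 kcal/mol or less; in 159 of the 166 ranked pairs the lower member stays the same; for a single reaction energy the median shift is 0.7 kcal/mol: at least twice a difference's 0.1 kcal/mol; agreement between the two settings is counted; the accuracy of either level is a separate matter. Carried over unchanged, this pair's difference would be off by 0.6 kcal/mol, outside the 0.1 kcal/mol allowed; the 3-furyl member stays the lower member, at B3LYP/def2-SVP and at B3LYP-D3(BJ)/def2-SVP.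

How often such an estimate holds was counted on some computed cases of the class; for further cases it may hold less often.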